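`C[C:1]1=[C:6](C(F)(F)F)[CH2:5][C:2](=[O:4])[CH2:8]1`

Both reactants are five-membered cyclic ketones. The carbonyl carbon C2 carries O4 and is bonded to the methylene carbons C5 and C8, while C1 and C6, joined by a double bond, complete the ring, with a methyl group on C1. The two reactants differ at C6 alone, which bears a trifluoromethyl group in `C[C:1]1=[C:6](C(F)(F)F)[CH2:5][C:2](=[O:4])[CH2:8]1` and an oxazol-2-yl group in `C[C:1]1=[C:6](c2ncco2)[CH2:5][C:2](=[O:4])[CH2:8]1`. C5-C2 and C8-C2 break, and C2 leaves with O4 as carbon monoxide. C5-C6 rises to a double bond, C1-C8 rises to a double bond, C2-O4 rises to a triple bond, and C6-C1 drops to a single bond. The organic products are the dienes `[CH2:8]=[C:1](C)[C:6](=[CH2:5])C(F)(F)F` and `[CH2:8]=[C:1](C)[C:6](=[CH2:5])c1ncco1`, in the same order of members. The varied group stands on a carbon whose two ring bonds change order, next to C5, which loses its bond to C2.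

The forecaster reasoned that the C1-C6 double bond would spread into a conjugated diene at the saddle point. Groups able to conjugate with that array should then stabilise the transition state more than the reactant. The oxazol-2-yl group was expected to align its pi system with C6 and to gain delocalisation as the ring opened. The forecaster argued that the trifluoromethyl group would offer no pi system and would withdraw density from the developing diene. The forecaster concluded that the oxazol-2-yl member should have the lower barrier. The forecaster judged this to be a second-order stabilisation and expected a definite gap between the two members.

The level is ωB97M-V/def2-TZVP//B3LYP-D3(BJ)/def2-SVP in the gas phase and the energies are given in electronic energy, unless something else is named; a barrier is counted from the reactant at its lowest located minimum. The blind forecast that the oxazol-2-yl member would have the lower barrier does not hold: the barrier in electronic energy above the reactant at its lowest located minimum at ωB97M-V/def2-TZVP//B3LYP-D3(BJ)/def2-SVP in the gas phase for the oxazol-2-yl member, 58.6 kcal/mol, is higher than that for the trifluoromethyl member, 56.9 kcal/mol. As to the size of the separation, the blind forecast of 2.0 kcal/mol for the gap by which the oxazol-2-yl member would lie below the other, both barriers taken in electronic energy above the reactant at its lowest located minimum at ωB97M-V/def2-TZVP//B3LYP-D3(BJ)/def2-SVP in the gas phase, came out 3.7 kcal/mol too large. The barrier in electronic energy above the reactant at its lowest located minimum at ωB97M-V/def2-TZVP//B3LYP-D3(BJ)/def2-SVP in the gas phase of the trifluoromethyl member lies 1.7 kcal/mol below that of the oxazol-2-yl member.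

The next matter is the transition states themselves. The charges are IAO charges and the bond orders are of Wiberg's kind, in the IAO basis, at B3LYP-D3(BJ)/def2-SVP. The question at the saddle point concerns the two breaking bonds: C5-C2 lies beside the substituted carbon C6, and C8-C2 lies beside C1. C8-C2 and C5-C2 are about equally far along at the transition state of the trifluoromethyl member. How evenly do the two bonds change in each member? The synchronicity at the transition state of the trifluoromethyl member, 0.96, is larger than that at the transition state of the oxazol-2-yl member, 0.89. The two members are about the same in the mean share of their change in bond order that the two breaking bonds have made, the charge on C5, the charge on C8 and the charge on C2, all at the transition state. On the place of the saddle point along the path, the transition state is central in both members.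

The step ends with each diene and carbon monoxide apart: the reaction energy in electronic energy between the separate, relaxed molecules of the two sides at ωB97M-V/def2-TZVP//B3LYP-D3(BJ)/def2-SVP in the gas phase for the oxazol-2-yl member, 29.1 kcal/mol, is higher than that for the trifluoromethyl member, 26.4 kcal/mol. A final comparison takes the two barriers once more: the barrier in electronic energy above the reactant at its lowest located minimum at B3LYP-D3(BJ)/def2-SVP in the gas phase for the trifluoromethyl member, 55.1 kcal/mol, is lower than that for the oxazol-2-yl member, 56.8 kcal/mol.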